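Groups first, as drawn in `C[C:3]([CH:7]=[CH2:2])=[CH2:8].C1CC[C:4](=[S:9])C1>>C[C:3]1=[CH:7][CH2:2][S:9][C:4]2(CCCC2)[CH2:8]1`: a methyl group sits on C3, right next to the methylene end C8, while C7 carries one hydrogen and the other methylene end, C2. The thiocarbonyl compound `[S:9]=[C:4]1CCCC1` has C4 inside a five-membered carbon ring, with S9 double-bonded to it. The step drawn here, read from left to right, is a hetero-Diels-Alder reaction of a diene with a thiocarbonyl compound. Two bonds form: C8-C4 joins the methylene end beside the methyl-bearing carbon to the thiocarbonyl carbon, and C2-S9 joins the other methylene end to sulfur. C4-S9 drops to a single bond. Within the diene chain, C8-C3 and C7-C2 each drop to a single bond, and C3-C7 rises to a double bond. New in the product `C[C:3]1=[CH:7][CH2:2][S:9][C:4]2(CCCC2)[CH2:8]1` is a six-membered ring with one sulfur atom. C4 is now a spiro carbon shared by that ring and the five-membered ring, bearing S9 and C8 besides its two carbons of the old ring; S9 bears C2 and C4, and C2 and C8 are ring methylene groups. Counted from the separated molecules: electronic energies, gas phase, geometries from B3LYP-D3(BJ)/def2-SVP throughout. 9.9 kcal/mol at B3LYP-D3(BJ)/def2-SVP, 16.4 kcal/mol at ωB97M-V/def2-TZVP: this step's barrier moves by +6.5 kcal/mol between the two. In its class 148 steps are computed alike, median move +6.1 kcal/mol; between +3.9 kcal/mol and +7.2 kcal/mol fall eight of ten moves: this step lies inside that span. For a next step of this class computed alike, add the class's median to its barrier at B3LYP-D3(BJ)/def2-SVP and allow 2.2 kcal/mol either way for the barrier at ωB97M-V/def2-TZVP: eight of ten or more of the steps counted came within the allowance. Taken as it is, this step's barrier at B3LYP-D3(BJ)/def2-SVP misses the one at ωB97M-V/def2-TZVP by 6.5 kcal/mol; the sum with the median, 16.0 kcal/mol, is 0.4 kcal/mol off, within the allowance. The 148 steps counted do not include this step.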